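`[H]/N=[C:3](\N)[CH2:1][CH:6](C)[NH2:7]`

The C1-C3 bond of `[H]/N=C(\N)CC(C)N` is one of two bonds that the opening step breaks, and it is a good place to begin reading the structure. With labels the molecule is `[H]/N=[C:3](\N)[CH2:1][CH:6](C)[NH2:7]`. C3 is the amidine carbon: it bears an imino nitrogen, an amino nitrogen and the methylene carbon C1. C1 is bonded in turn to C6, a carbon that bears a methyl group and the amino nitrogen N7. N7 and C3 are held three bonds apart, with C1 and C6 between them.

What does the step do to this string of four atoms? In step 1 C3-N7 forms and C1-C3 and C6-N7 break. The product side holds two molecules, `C=CC` and `N=C(N)N`, with labels `C[CH:6]=[CH2:1]` and `N=[C:3](N)[NH2:7]`. The former is propene, in which C6 and C1 are drawn with a double bond. The latter is guanidine, in which C3 bears three nitrogen atoms, N7 among them.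

Between these two sides stands one further still picture, the saddle point, where the reacting atoms C3, N7, C6 and C1 form a ring of four atoms. How long are the three changing bonds in that ring? The optimised structure has C3-N7 at 1.52 Å and C1-C3 at 2.21 Å and C6-N7 at 1.73 Å at the saddle point of step 1. A second measure, the bond order, speaks of the bonding itself. Its definition takes one clause: the bond orders are of Wiberg's kind, in the IAO basis and the charges are IAO charges, at B3LYP-D3(BJ)/def2-SVP on the data set's geometries. By this measure the calculation finds a bond order of 0.86 for C3-N7 at the saddle point of step 1, a bond order of 0.32 for C1-C3 and a bond order of 0.63 for C6-N7. For the carbon-carbon bond that propene draws as double, that picture has a bond order of 1.20 for C6-C1.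

How high does this four-membered arrangement lie? A barrier counts from the side before its step, each molecule optimised on its own, and stands, like every energy here, at B3LYP-D3/TZVP in the gas phase; all are electronic energies, without zero-point or thermal corrections. The energies are the RGD1 data set's own, at B3LYP-D3/TZVP; the set tied each saddle point to its reaction by a trained classifier and reports no path followed from any of them at a DFT level; bond orders and charges are ours, at B3LYP-D3(BJ)/def2-SVP on its geometries. For this fragmentation the data set holds a barrier of 75.0 kcal/mol for step 1. The two fragments come out with a reaction energy of 14.5 kcal/mol for step 1.

The fragments are now read as the reactant side of the next entry, and the labels need a word. An atom keeps its label through the whole chain. Among like atoms of a molecule, which one carries a label on is our convention, no finding. Guanidine as drawn has two amino groups on C3, and the label N7 marks one of them. Propene has two alkene carbons: C6, which bears the methyl group, and C1, the methylene end. Which of them takes the carbon of guanidine, and which the nitrogen? In step 2 C6-C3 and C1-N7 form and C3-N7 breaks. The product is a single molecule, `[H]/N=C(\N)[C@H](C)CN`, with labels `[H]/N=[C:3](\N)[C@H:6](C)[CH2:1][NH2:7]`. In it the carbon C3 is bonded to C6, the carbon that bears the methyl group, and the amino nitrogen N7 sits on the methylene carbon C1. C3 keeps one imino and one amino nitrogen, an amidine group as drawn. C6 is drawn as a stereocentre with a defined configuration.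

The saddle point of this step again has a ring of four atoms, made up of C3, N7, C1 and C6. Its geometry shows C6-C3 at 2.09 Å and C1-N7 at 1.84 Å and C3-N7 at 1.54 Å at the saddle point of step 2. The bond orders there are a bond order of 0.36 for C6-C3, a bond order of 0.55 for C1-N7 and a bond order of 0.84 for C3-N7. The fourth side of the ring stands with a bond order of 1.27 for C6-C1. On the energy side the addition carries a barrier of 64.5 kcal/mol for step 2. Its balance is a reaction energy of -12.8 kcal/mol for step 2. In the other direction the calculation has a reverse barrier of 77.3 kcal/mol for step 2.

With the last side reached, the change across all the structures can be stated once. From the first structure to the last, by the labels: C6-C3 and C1-N7 are there at the end and were not at the start; C1-C3 and C6-N7 were there at the start and are not at the end; C3-N7 forms and breaks again on the way.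

What do the two entries give when their energies are laid end to end? We have joined these steps, which the data set holds as separate entries: one entry's product side is the next entry's reactant side, and its energies in the two entries agree within 0.05 kcal/mol. The numbers do not say that a molecule would take this road. Is there another road between these two isomers, perhaps one that keeps the molecule in one piece? The calculations at hand are silent on that question.

One group of results concerns the tops of the profile and the level of its last side. The largest barrier is step 1's, 75.0 kcal/mol; the largest rise, 79.0 kcal/mol, runs from the starting molecule to step 2's saddle point: judged by electronic energy, no step of this chain is called the slowest. On the top itself, the highest point of this chain is the saddle point of step 2, 79.0 kcal/mol above the starting molecule. As to the close, this chain ends 1.7 kcal/mol above the starting molecule.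

The other group concerns the pair of fragments in the middle and how the heights around it are built up. The way on from the products of step 1, 64.5 kcal/mol to get over step 2's saddle point, is higher than the way back, 60.5 kcal/mol to get over step 1's. Seen over the whole profile, the largest rise of this chain, 79.0 kcal/mol, runs from the starting molecule to the saddle point of step 2. That figure is composed as one addition: the saddle point of step 2 lies 79.0 kcal/mol above the starting molecule: the products of step 1 lie 14.5 kcal/mol above the starting molecule, and step 2's barrier of 64.5 kcal/mol comes on top of that.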